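As drawn, both reactions add a nitrile sulfide to the same alkene, `C[C:5](C)=[CH:9]c1ncco1`. The hydrogen member starts from `[CH:2]#[N+:4][S-:1]` and the difluoromethyl member from `FC(F)[C:2]#[N+:4][S-:1]`. In the alkene, C5 carries two methyl groups and C9 carries the oxazole ring. Two bonds form, C2-C5 and S1-C9, joining the ends of the sulfur partner to the two alkene carbons. The products, `C[C:5]1(C)[CH:2]=[N:4][S:1][C@@H:9]1c1ncco1` and `C[C:5]1(C)[C:2](C(F)F)=[N:4][S:1][C@@H:9]1c1ncco1`, each contain a new five-membered ring. The one change sits directly on C2, an atom that gains a bond: a hydrogen in one member, a difluoromethyl group in the other.

From the structures one would expect that group to pull electron density away from the sulfur partner and to lower its orbitals. The forecaster reasoned that the lowered empty orbital would meet the filled orbital of the alkene more readily, and that this electronic gain should favour the difluoromethyl member. The forecaster expected a penalty as well, since the group would stand close to the two methyl groups of C5 as the new bond forms. The forecaster judged that penalty to be the smaller of the two effects. It expected the difluoromethyl member to have the lower barrier and guessed the size of the gap.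

The level is ωB97M-V/def2-TZVP//B3LYP-D3(BJ)/def2-SVP in the gas phase and the energies are given in electronic energy, unless something else is named; a barrier is counted from the separated molecules. On the direction of the effect, the blind forecast that the difluoromethyl member would have the lower barrier holds: the barrier in electronic energy above the separated molecules at ωB97M-V/def2-TZVP//B3LYP-D3(BJ)/def2-SVP in the gas phase for the hydrogen member, 11.4 kcal/mol, is higher than that for the difluoromethyl member, 8.9 kcal/mol. The blind forecast of 1.5 kcal/mol for the gap by which the difluoromethyl member would lie below the other, both barriers taken in electronic energy above the separated molecules at ωB97M-V/def2-TZVP//B3LYP-D3(BJ)/def2-SVP in the gas phase, came out 1.0 kcal/mol too small, which counts as a hit. Stated from one member to the other, the barrier in electronic energy above the separated molecules at ωB97M-V/def2-TZVP//B3LYP-D3(BJ)/def2-SVP in the gas phase of the difluoromethyl member lies 2.5 kcal/mol below that of the hydrogen member. For comparison, the barrier in electronic energy above the separated molecules at B3LYP-D3(BJ)/def2-SVP in the gas phase for the hydrogen member, 5.7 kcal/mol, is higher than that for the difluoromethyl member, 2.0 kcal/mol.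

The group stands on C2. The bond to ask about next is C2-C5. C2-C5 at the transition state of the difluoromethyl member, 2.22 Å, is longer than that bond at the transition state of the hydrogen member, 2.15 Å. At the sulfur end the new bond is S1-C9. S1-C9 at the transition state of the hydrogen member, 2.97 Å, is longer than that bond at the transition state of the difluoromethyl member, 2.92 Å. Another question is how far each bond has come at these points, and by bond order is meant the Wiberg bond order in the IAO basis, at B3LYP-D3(BJ)/def2-SVP. The two members are about the same in the share of its change in bond order that C2-C5 has made and the share of its change in bond order that S1-C9 has made, all at the transition state. As for the place on the path, the transition state is early in both members. The step ends in the ring-closed product, and the reaction energy in electronic energy between the separate, relaxed molecules of the two sides at ωB97M-V/def2-TZVP//B3LYP-D3(BJ)/def2-SVP in the gas phase for the difluoromethyl member, -56.3 kcal/mol, is lower than that for the hydrogen member, -48.2 kcal/mol.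

Which C2-C5 distance stands beside which barrier in this pair?

In this pair the lower barrier in electronic energy above the separated molecules at ωB97M-V/def2-TZVP//B3LYP-D3(BJ)/def2-SVP in the gas phase goes with the longer C2-C5 distance at the transition state.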